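A: Start with what is drawn in `C/[CH:5]=[CH:8]/[CH2:9][O:1]/[CH:6]=[CH:3]\C(F)(F)F`. O1 links two pieces: the methylene C9 on one side, the vinyl carbon C6 on the other. C9 is bonded to C8, and C8 is double-bonded to C5, which bears a methyl group. C6 is double-bonded to C3, which bears the trifluoromethyl group.

B: Then the two ends of that chain of atoms are C3 and C5, each a substituted alkene carbon. What does the product show?

A: In `C[C@@H:5]([CH:8]=[CH2:9])[C@@H:3](C(F)(F)F)[CH:6]=[O:1]` the bond C3-C5 forms and O1-C9 breaks. C6-O1 rises to a double bond, which gives the aldehyde, and C9-C8 rises to a double bond, which gives the terminal vinyl group. C3-C6 drops to a single bond. C8-C5 drops to a single bond as well.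

B: One bond forms, one breaks, four change order. C3 and C5 both become stereocentres, the methyl group on one and the trifluoromethyl group on the other. What shape does the saddle point have?

A: At the saddle point the reacting atoms form a ring of six atoms, and its shape is a boat. That geometry, like the minima on both sides, was optimised at B3LYP-D3(BJ)/def2-SVP in the gas phase.

B: Then two things are open. How high is the barrier at the geometry's own level? And what do other levels give on those same structures?

A: The convention comes before any number: barriers are counted from the reactant at its lowest located minimum; unless something else is named they are given in electronic energy, in the gas phase, at B3LYP-D3(BJ)/def2-SVP. For the rearrangement the calculation finds a 27.4 kcal/mol barrier in electronic energy above the reactant at its lowest located minimum at B3LYP-D3(BJ)/def2-SVP in the gas phase.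

B: And across the step as a whole?

A: Reactant and product are separated by a reaction energy in electronic energy between the separate, relaxed molecules of the two sides at B3LYP-D3(BJ)/def2-SVP in the gas phase that comes to -14.7 kcal/mol.

B: Now the single points. Take the level with the related name ahead of the others.

A: There the step has a 30.4 kcal/mol barrier in electronic energy above the reactant at its lowest located minimum at B3LYP/6-31G(d)//B3LYP-D3(BJ)/def2-SVP in the gas phase. As for the shift, in electronic energy in the gas phase, the change from B3LYP-D3(BJ)/def2-SVP to B3LYP/6-31G(d)//B3LYP-D3(BJ)/def2-SVP raises the barrier, counted from the reactant at its lowest located minimum, by 3.0 kcal/mol. Alongside it stands a reaction energy in electronic energy between the separate, relaxed molecules of the two sides at B3LYP/6-31G(d)//B3LYP-D3(BJ)/def2-SVP in the gas phase that comes to -11.8 kcal/mol.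

B: Keep that basis set and change the other part of the name.

A: The single points then yield a 34.4 kcal/mol barrier in electronic energy above the reactant at its lowest located minimum at M06-2X/6-31G(d)//B3LYP-D3(BJ)/def2-SVP in the gas phase. Against the geometry's own level, in electronic energy in the gas phase, the change from B3LYP-D3(BJ)/def2-SVP to M06-2X/6-31G(d)//B3LYP-D3(BJ)/def2-SVP raises the barrier, counted from the reactant at its lowest located minimum, by 7.0 kcal/mol. This level also returns a reaction energy in electronic energy between the separate, relaxed molecules of the two sides at M06-2X/6-31G(d)//B3LYP-D3(BJ)/def2-SVP in the gas phase that comes to -15.8 kcal/mol.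

B: One level remains. What does it give for the reaction energy and for the barrier?

A: For the two sides it has a reaction energy in electronic energy between the separate, relaxed molecules of the two sides at ωB97M-V/def2-TZVP//B3LYP-D3(BJ)/def2-SVP in the gas phase that comes to -15.8 kcal/mol. For the saddle point it has a 34.2 kcal/mol barrier in electronic energy above the reactant at its lowest located minimum at ωB97M-V/def2-TZVP//B3LYP-D3(BJ)/def2-SVP in the gas phase.

B: And its shift?

A: Here, in electronic energy in the gas phase, the change from B3LYP-D3(BJ)/def2-SVP to ωB97M-V/def2-TZVP//B3LYP-D3(BJ)/def2-SVP raises the barrier, counted from the reactant at its lowest located minimum, by 6.8 kcal/mol.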